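`[Au+:5]<-1(<-[C:3]2N(c3c(cccc3C)C)C=CN2c2c(cccc2C)C)<-[C:4](#[C:6]1C)c1c([NH2:1])c(S(NC2CCCC2)(=O)=[O:7])cc(c1)-c1csc(=O)[nH]1>>[Au:5]([C:4]1=[C:6]([NH2+:1]c2c1cc(cc2S(NC1CCCC1)(=O)=[O:7])-c1csc([nH]1)=O)C)<-[C:3]1N(c2c(cccc2C)C)C=CN1c1c(C)cccc1C`

In the drawing C6-N1 forms while Au5-C6 breaks. The step is the closure of a five-membered ring by a neighbouring heteroatom on a gold-bound alkyne. In the starting complex Au5 carries a dixylyl imidazolylidene carbene. Au5 holds the alkyne side-on through C4 and C6. C4 carries a benzene ring and C6 a methyl group. On that ring the amino nitrogen N1, which carries H1, sits next to the carbon bonded to C4. A cyclopentyl sulfonamide, with its sulfonyl oxygen O7, sits next to N1, and a thiazolone ring sits opposite N1. The coordinates and energies stem from the neural network potential OrbMol v2. The whole carries one positive charge overall, with no counterion.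

The forecaster saw the drawing, the kind of step, the method and a note on the starting form, and no number. The forecaster took the strongly donating carbene to keep the gold cation soft and free to slip along the triple bond, with N1 attacking C6 as Au5 slid onto C4 to become a vinyl sigma bond. It reasoned that positive charge would rather build at C4, which carries the aryl group, and judged attack at C6 electronically not the most favoured, although geometry forced it. The forecaster judged N1 a poor nucleophile, its lone-pair density reduced by the sulfonamide beside it and the thiazolone-type ring opposite it. It reasoned that the closure also needed a bent approach with some strain, as the nitrogen lay almost in the plane of the ring while the alkyne had to bend toward it, and from these points together it expected a moderate barrier. The product gained a carbon-nitrogen sigma bond and a strong gold-vinyl bond, yet it placed charge on a nitrogen that had lost its conjugation and had nothing around it for stabilisation, and only the hydrogen bond from H1 to O7 promised to recover some energy, which left a modest exothermicity. With that small driving force, the saddle point was judged slightly early to central, with Au5-C6 stretched as gold slipped onto C4.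

OrbMol v2 aims to copy ωB97M-V/def2-TZVPD, and a small network trained at this level on similar steps corrected the electronic energies. The electronic energies hold no zero-point energy. The scale is gas-phase electronic energy, from the starting form. The calculation finds a barrier that comes to 15.2 kcal/mol. One initial conformer stands behind the barrier. For the barrier the forecast was 14.0 kcal/mol, 1.2 kcal/mol too low. The step ends 8.2 kcal/mol below its start. The guess of -5.0 kcal/mol for the end minus the start turned out 3.2 kcal/mol too high. Against this stands a return barrier of 23.4 kcal/mol.

The geometry comes next. C6-N1 is 2.28 Å at the saddle and 1.51 Å in the product form. The guess for C6-N1 at the saddle point, 1.98 Å, proved 0.30 Å too short. In the reactant form Au5-C6 is 2.25 Å, at the saddle point 2.68 Å, in the product form 3.05 Å. The guess of 2.65 Å for Au5-C6 at the saddle ended up 0.03 Å too short. In the reactant form Au5-C4 is 2.26 Å, at the transition state 2.08 Å, in the product form 2.04 Å. C4-C6 is 1.26 Å at the saddle, against 1.23 Å in the reactant form and 1.34 Å in the product form. The angle Au5-C4-C6 reads 104° at the saddle, against 74° in the reactant form and 128° in the product form. At the transition state the contact H1···O7 stands at 2.0 Å; it is 1.9 Å in the reactant form and 2.3 Å in the product form.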